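`C=CC[N+:9](=[CH2:6])[O-:3].COC(=O)[CH:7]=[CH2:5]`

Student: When these two molecules join to make the ring, what happens to the bonds along the way, and how high is the climb?

Tutor: Start with the ring of atoms in which the bonds change. It has five members: O3, N9 and C6 from `C=CC[N+:9](=[CH2:6])[O-:3]`, and C7 and C5 from `COC(=O)[CH:7]=[CH2:5]`. In the drawn reactant, N9 carries a formal positive charge, O3 a formal negative one, and C6 is a methylene end joined to N9 by a double bond. In the other partner, C7 bears the ester group and C5 is the methylene end of the alkene. The product is `C=CC[N:9]1[CH2:6][C@H:7](C(=O)OC)[CH2:5][O:3]1`, a saturated ring of five atoms that keeps the allyl group on nitrogen.

Now read off what has to happen. C6-C7 forms and O3-C5 forms; these are the two new bonds. C6-N9 drops to a single bond, and C7-C5 drops to a single bond as well. The transition state has the endo shape, with the acrylate s-cis.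

That leaves several things open. How many stages does the path have? Where on it does the transition state lie? How far has each new bond come at a given point? And how high is the barrier?

Two conventions are needed to follow the path. For the bonds, charges are IAO charges and bond orders are Wiberg bond orders in the IAO basis. For the energies, the level is B3LYP-D3(BJ)/def2-SVP in the gas phase and the energies are given in electronic energy, unless something else is named; a barrier is counted from the complex of the two partners.

As to the outline of the path, the path has a single stage.

Look at a point on the reactant side and keep your eye on the two gaps that are to close, the one between the carbons and the one between oxygen and carbon: at 24% of the stretch of the path in which the bonds change the electronic energy at B3LYP-D3(BJ)/def2-SVP in the gas phase is 5.4 kcal/mol above the complex of the two partners, with C6-C7 at 2.54 Å (bond order 0.12), O3-C5 at 2.20 Å (0.21).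

Next, where is the top? In the calculation the transition state comes at 51% of the stretch of the path in which the bonds change, and judged by how far the bond changes have come, the transition state is central.

How high is that top? The path's own energy there amounts to a 9.6 kcal/mol barrier in electronic energy above the complex of the two partners at B3LYP-D3(BJ)/def2-SVP in the gas phase. A single-point energy on the same geometries yields an 11.7 kcal/mol barrier in electronic energy above the complex of the two partners at ωB97M-V/def2-TZVP//B3LYP-D3(BJ)/def2-SVP in the gas phase.

You asked about the bonds themselves, and each new bond has its own mark on the path. For the carbon-carbon bond, C6-C7 is half changed at 62% of the stretch of the path in which the bonds change. For the bond from oxygen, O3-C5 is half changed at 54% of that stretch.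

Finally, go to the product end and look again at the same two distances and at the energy, now that the ring is closed: at 99% of the stretch of the path in which the bonds change the electronic energy at B3LYP-D3(BJ)/def2-SVP in the gas phase is 15.8 kcal/mol below the complex of the two partners, with C6-C7 at 1.68 Å (bond order 0.88), O3-C5 at 1.50 Å (0.91).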